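Start with what the two paths have in common: the same two molecules. You have the azide `Fc1ccc([N:8]=[N+:4]=[N-:6])cc1` and the alkyne `COC(=O)OC[C:2]#[CH:7]`. In the azide, N8 carries the fluorinated benzene ring, N4 stands in the middle of the chain and N6 is the free terminal nitrogen. In the alkyne, C7 carries the hydrogen, and C2 carries the methylene group that leads through oxygen to the methyl carbonate. Both paths join the two ends of the azide chain to the two alkyne carbons, and N4 gets no bond to carbon. Neither path loses an atom, so the two products are isomers.

So where is the fork? It lies in which nitrogen meets which carbon. The substituted carbon at terminal nitrogen path is drawn as `Fc1ccc([N:8]=[N+:4]=[N-:6])cc1.COC(=O)OC[C:2]#[CH:7]>>COC(=O)OC[c:2]1[n:6][n:4][n:8](-c2ccc(F)cc2)[cH:7]1`: N6-C2 forms, N8-C7 forms, and you arrive at `COC(=O)OC[c:2]1[cH:7][n:8](-c2ccc(F)cc2)[n:4][n:6]1`. The substituted carbon at substituted nitrogen path pairs the atoms the other way round: N8-C2 forms, N6-C7 forms, and you arrive at `COC(=O)OC[c:2]1[cH:7][n:6][n:4][n:8]1-c1ccc(F)cc1`. Count the ring in either product and you find five members, three nitrogens and two carbons. Now compare the two rings. In the product of the substituted carbon at terminal nitrogen path, C7 stands between the ring atom with the benzene ring and the ring atom with the side chain. In the product of the other path, those two atoms, N8 and C2, are direct neighbours.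

That leaves two things open. How high is the barrier on each path? And at each transition state, do the two new bonds move at one pace, or does one of them run ahead?

To follow a new bond on its way you need a yardstick, and the bond orders are of Wiberg's kind, in the IAO basis, at B3LYP-D3(BJ)/def2-SVP. Take the substituted carbon at terminal nitrogen path and go to its transition state. There N8-C7 stands at 22% of its change in bond order at the transition state of the substituted carbon at terminal nitrogen path, and N6-C2 stands at 22% of its change in bond order. Now the other pairing. N8-C2 stands at 20% of its change in bond order at the transition state of the substituted carbon at substituted nitrogen path, and N6-C7 stands at 24% of its change in bond order.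

How high does each path go? Here the level is ωB97M-V/def2-TZVP//B3LYP-D3(BJ)/def2-SVP in the gas phase, energies are told in electronic energy and a barrier is measured from the separated molecules, save where something else is named. In the calculation, going from the substituted carbon at terminal nitrogen path to the substituted carbon at substituted nitrogen path lowers the barrier in electronic energy above the separated molecules at ωB97M-V/def2-TZVP//B3LYP-D3(BJ)/def2-SVP in the gas phase by 1.5 kcal/mol, from 18.0 kcal/mol to 16.5 kcal/mol. Set side by side like that, the substituted carbon at substituted nitrogen path is favoured over the substituted carbon at terminal nitrogen path, of the paths computed.

What sets the two transition states apart? Start with how far the new bonds have come, path against path. The mean share of their change in bond order that the two forming bonds have made at the transition state of the substituted carbon at terminal nitrogen path, 22%, and that at the transition state of the substituted carbon at substituted nitrogen path, 22%, are about the same. Turn next to how evenly the two new bonds of one path move, and here a second number enters, the synchronicity. The synchronicity at the transition state of the substituted carbon at substituted nitrogen path, 0.91, is smaller than that at the transition state of the substituted carbon at terminal nitrogen path, 0.99. Does either new bond stand out on its own path? N8-C7 and N6-C2 are about equally far along at the transition state of the substituted carbon at terminal nitrogen path, and at the transition state of the substituted carbon at substituted nitrogen path, N6-C7 and N8-C2 are about equally far along. Where on the way from the molecules to the ring does the transition state stand? The transition state is early in both paths.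

Look past the saddle points to the two rings themselves. What energy does each product come to? The reaction energy in electronic energy between the separate, relaxed molecules of the two sides at ωB97M-V/def2-TZVP//B3LYP-D3(BJ)/def2-SVP in the gas phase on the substituted carbon at terminal nitrogen path, -76.1 kcal/mol, is lower than that on the substituted carbon at substituted nitrogen path, -75.0 kcal/mol. One last comparison returns to the barriers, this time from the calculation that optimised the structures. The barrier in electronic energy above the separated molecules at B3LYP-D3(BJ)/def2-SVP in the gas phase on the substituted carbon at substituted nitrogen path, 9.6 kcal/mol, is lower than that on the substituted carbon at terminal nitrogen path, 12.5 kcal/mol.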